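The bonds to be made and broken are read off the reaction as drawn, `C/[N:5]=[N+:3](\C)[N-:7]c1ccccc1.FC(F)(F)[C:2]#[CH:6]>>C[N:5]1[N:3](C)[N:7](c2ccccc2)[CH:6]=[C:2]1C(F)(F)F`. As drawn, from left to right, this step is a 1,3-dipolar cycloaddition of an azimine to an alkyne. The new bonds are N5-C2 and N7-C6, and the drawing has no bond that breaks. The azimine is an open chain of three nitrogen atoms. N5, at one end of the chain, carries a methyl group and is doubly bonded to N3, the middle nitrogen, which carries a second methyl group and the formal positive charge. N7, at the other end, carries the formal negative charge and a phenyl group. The alkyne has its carbon-carbon triple bond between C2 and C6: C2 bears the trifluoromethyl group and C6 bears a hydrogen atom. N5 bonds to the carbon with the trifluoromethyl group, and N7 bonds to the carbon with the hydrogen atom. N5-N3 drops to a single bond, and C2-C6 drops to a double bond. The product is a five-membered ring of N5, N3, N7, C6 and C2, in which the formal charges of the azimine are gone. Each nitrogen atom of this ring keeps its substituent, and C2 and C6 keep theirs. The level is B3LYP-D3(BJ)/def2-SVP throughout, and the kind of energy is electronic; barriers are heights above the separated molecules; no structure was relaxed in a solvent model: each such model acts on the gas-phase geometries as they are. This step's barrier is 9.4 kcal/mol in a conductor-like polarizable continuum model of acetonitrile and 8.6 kcal/mol in the SMD (solvation model based on density) continuum model of acetonitrile; the shift with the change of model is -0.8 kcal/mol. Across the 418 steps counted in this class, this change of model moves the barrier by -1.0 kcal/mol in the median; -1.5 kcal/mol to -0.5 kcal/mol covers eight of ten steps; this step, itself counted, lies within that span. Where a further step of this class comes in, to get the barrier in the SMD model of acetonitrile, take 1.0 kcal/mol off the one in the conductor-like model of acetonitrile, the margin being 0.5 kcal/mol (so far does the span reach from its median); that margin is on the change of model alone. Taking this step as the case, 9.4 kcal/mol less 1.0 kcal/mol is 8.4 kcal/mol; the barrier computed in the SMD model of acetonitrile is 8.6 kcal/mol; the two lie 0.2 kcal/mol apart, inside the margin; without the 1.0 kcal/mol of the rule the gap is 0.8 kcal/mol.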